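`CCC(=O)[C@H:1]([CH:5]=[CH2:3])[N+:7](C)(C)[O-:4]>>CCC(=O)/[CH:1]=[CH:5]\[CH2:3][O:4][N:7](C)C`

`COC(OC)[C@H:1]([CH:5]=[CH2:3])[N+:7](C)(C)[O-:4]>>COC(OC)/[CH:1]=[CH:5]\[CH2:3][O:4][N:7](C)C`

As drawn, from left to right, either reaction is a [2,3]-Meisenheimer rearrangement of an allylic amine oxide.

The single change between the two structures is the group on C1: a propanoyl group in the propanoyl member, a dimethoxymethyl group in the dimethoxymethyl member. In the propanoyl member, the atom joined to C1 is a ketone carbonyl carbon bearing an ethyl group. In the dimethoxymethyl member, it is an acetal carbon with one hydrogen and two methoxy groups. The rest is drawn alike. Each reactant is an amine oxide: N7 carries the positive charge and two methyl groups, and it is bonded to O4, which carries the negative charge, and to C1. C1 also holds one hydrogen and a vinyl unit, with C5 double-bonded to the methylene end C3. In both reactions C3-O4 forms and C1-N7 breaks, while C3-C5 drops to a single bond and C5-C1 rises to a double bond. The changed group therefore sits directly on an atom that loses a bond, and none of the group's own bonds changes as drawn. Each product is neutral: N7 keeps its two methyl groups and is bonded to O4, O4 is bonded to C3, and the changed group stays on C1. The new double bond is drawn cis.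

All barriers here come from one level, B3LYP-D3(BJ)/def2-SVP, in the gas phase; one set of geometries, from B3LYP-D3(BJ)/def2-SVP, serves both kinds of energy, and the harmonic frequencies come from there too; which barrier is the lower is said only for gaps over 1.0 kcal/mol; a barrier means, for both members, the height above the reactant at its lowest located minimum; to get the zero-point-corrected energy, the harmonic vibrations' zero-point energy is added to the electronic energy. In electronic energy the calculation gives 10.8 kcal/mol for the propanoyl member and 15.8 kcal/mol for the dimethoxymethyl member; the gap is 5.0 kcal/mol, and the lower barrier is the propanoyl member's. For the propanoyl member the barrier in the zero-point-corrected energy is 9.7 kcal/mol, for the dimethoxymethyl member it is 14.4 kcal/mol: the two lie 4.7 kcal/mol apart, and the propanoyl member has the lower barrier. Going from electronic energy to the zero-point-corrected energy, the barrier of the propanoyl member moves by -1.1 kcal/mol, that of the dimethoxymethyl member by -1.4 kcal/mol; with its sign, as the dimethoxymethyl member's barrier less the propanoyl member's, the gap reads +5.0 kcal/mol and then +4.7 kcal/mol: a move of 0.3 kcal/mol. For the 68 pairs counted in this class, which 48 reactions make up, the sizes of the moves have these medians: 1.5 kcal/mol for a barrier, 0.1 kcal/mol for a gap; for eight of ten gaps the move is 0.4 kcal/mol or less; the order that is called in electronic energy, in 37 pairs, stands in the zero-point-corrected energy in 35, is turned round in none and is too close to call in 2; this pair is among those counted. Turning to a further pair of the class, the gap in electronic energy stands for the gap in the zero-point-corrected energy, give or take 0.4 kcal/mol in eight cases of ten; against a gap's 0.1 kcal/mol, a barrier's own median move is 1.5 kcal/mol: twice as much or more; the 0.4 kcal/mol comes from the spread of the gaps' moves and says nothing of the error of the harmonic treatment. Worked on this pair: a move of 0.3 kcal/mol, within the allowance of 0.4 kcal/mol; and the order stands: the lower barrier is the propanoyl member's in electronic energy and in the zero-point-corrected energy.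

How often such an estimate holds was counted on some computed cases of the class; for further cases it may hold less often.

Outside that comparison, on the same geometries, the more reliable ωB97M-V/def2-TZVP gives electronic barriers of 18.5 kcal/mol for the propanoyl member and 26.9 kcal/mol for the dimethoxymethyl member.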